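Each of the two molecules carries its reacting atoms next to substituents that can be read straight off the drawing. In the nitrile sulfide `N#CC[C:4]#[N+:3][S-:2]`, C4 bears a methylene group, and that methylene group bears a cyano group. N3 stands between C4 and S2, with a formal positive charge on N3 and a formal negative charge on S2. In the ketone `C[C:8](c1c(F)c(F)c(F)c(F)c1F)=[O:6]`, the carbonyl carbon C8 bears a methyl group and a pentafluorophenyl ring, and O6 is the oxygen on C8. Both ring positions next to the point of attachment hold fluorine. The whole reaction, as drawn, is `N#CC[C:4]#[N+:3][S-:2].C[C:8](c1c(F)c(F)c(F)c(F)c1F)=[O:6]>>C[C@:8]1(c2c(F)c(F)c(F)c(F)c2F)[S:2][N:3]=[C:4](CC#N)[O:6]1`. The step drawn here, read from left to right, is a 1,3-dipolar cycloaddition of a nitrile sulfide to a carbonyl group.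

Two bonds form in the drawing: C4-O6 and S2-C8. O6-C8 drops to a single bond. C4-N3 is drawn triple on the left and double on the right. The cyano group, the methyl group and the fluorinated ring stand in the drawn product just as they stand in the two starting molecules. The product `C[C@@:8]1(c2c(F)c(F)c(F)c(F)c2F)[O:6][C:4](CC#N)=[N:3][S:2]1` holds a five-membered ring. The new ring runs through C8, S2, N3, C4 and O6, so C8 now carries S2 and O6 alongside the methyl group and the fluorinated ring. C8 is drawn there as a stereocentre.

The drawing settles which atoms end up joined, and it leaves open what the path between the two ends looks like. For that the calculation is needed. What follows is electronic energy at B3LYP-D3(BJ)/def2-SVP in the gas phase, with each barrier counted from the complex of the two partners, wherever nothing else is named. Throughout, by bond order is meant the Wiberg bond order in the IAO basis. The path runs in one stage.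

The bonds to look at are C4-O6 and S2-C8. 1% of the way along the stretch of the path in which the bonds change, the electronic energy at B3LYP-D3(BJ)/def2-SVP in the gas phase lies 5.3 kcal/mol above the complex of the two partners; C4-O6 measures 2.46 Å (bond order 0.03), S2-C8 measures 3.03 Å (0.07).

Where does the transition state lie? The transition state comes at 46% of the stretch of the path in which the bonds change. And what are the distances C4-O6 and S2-C8 at that place? 46% of the way along the stretch of the path in which the bonds change, the electronic energy at B3LYP-D3(BJ)/def2-SVP in the gas phase lies 13.5 kcal/mol above the complex of the two partners; C4-O6 measures 1.90 Å (bond order 0.34), S2-C8 measures 2.66 Å (0.32). How far have the two forming bonds come at the transition state, in bond order? At the transition state the two forming bonds stand, on average, at 34% of their change in bond order; under 40% counts as early and over 60% as late, so it is early; the per cent of the stretch measures something else, the place on the way.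

How high is the climb? The calculation finds a 13.5 kcal/mol barrier above the complex of the two partners, in electronic energy at B3LYP-D3(BJ)/def2-SVP in the gas phase, and beside it stands a 14.2 kcal/mol barrier above the complex of the two partners, in electronic energy at ωB97M-V/def2-TZVP//B3LYP-D3(BJ)/def2-SVP in the gas phase.

The same two bonds, C4-O6 and S2-C8, deserve a further look. 100% of the way along the stretch of the path in which the bonds change, the electronic energy at B3LYP-D3(BJ)/def2-SVP in the gas phase lies 14.8 kcal/mol below the complex of the two partners; C4-O6 measures 1.38 Å (bond order 1.01), S2-C8 measures 2.08 Å (0.82). The point at 100% of that stretch is not the path's end: its energy stands 5.1 kcal/mol above the minimum at the product end of the path. The computed step has a reaction energy of -19.9 kcal/mol between the minima at the two ends of the path, in electronic energy at B3LYP-D3(BJ)/def2-SVP in the gas phase. With the geometries unchanged, a better level, ωB97M-V/def2-TZVP, gives this step a reaction energy of -30.2 kcal/mol.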